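Which bonds change between the labelled atoms of `[CH:5]#[N+:7][S-:2].[CH2:8]=[O:6]>>[CH:5]1=[N:7][S:2][O:6][CH2:8]1`, and what does the computed barrier of this step say for a further step of its class?

C5-C8 and S2-O6 have to be made, and C5-N7 drops to a double bond and C8-O6 drops to a single bond. As drawn, from left to right, this step is a 1,3-dipolar cycloaddition of a nitrile sulfide to a carbonyl group. This way round is one of two ways in which these two partners could add; calculation alone does not settle which way such partners take in an experiment.

In the nitrile sulfide, C5 carries one hydrogen and a triple bond to N7, which bears the formal positive charge; S2, the terminal atom bonded to N7, bears the formal negative charge. In formaldehyde, C8 carries two hydrogens and a double bond to O6. The product is a five-membered ring in which C5 and N7 are doubly bonded, C8 is a methylene carbon between C5 and O6, and neither formal charge remains.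

Barriers are told in electronic energy, at B3LYP-D3(BJ)/def2-SVP; as its zero a barrier has the separated molecules; a solvent model enters by single points alone, on the geometries optimised in the gas phase. For this step the calculation gives a barrier of 9.6 kcal/mol in the gas phase and of 12.2 kcal/mol in a conductor-like polarizable continuum model of acetonitrile, and the shift is +2.6 kcal/mol. Across the 49 steps counted in this class, the barrier shifts by a median of +3.8 kcal/mol, in eight of ten steps by +2.1 kcal/mol to +5.4 kcal/mol; this step, itself not counted, lies within that span; like most steps that carry a note of their own, this step was left out of the count. Should a further step of the class come up, the barrier in the gas phase plus 3.8 kcal/mol serves as the estimate of the one in the conductor-like model of acetonitrile; the margin that goes with the estimate is 1.7 kcal/mol, the span's greatest distance from the median; that margin is on the change of medium alone. Taking this step as the case, 9.6 kcal/mol plus 3.8 kcal/mol is 13.4 kcal/mol; the calculation in the conductor-like model of acetonitrile gives 12.2 kcal/mol, so that 1.2 kcal/mol lies between the two, inside the margin; with nothing added the gap would be 2.6 kcal/mol.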